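`[N-:5]=[N+:3]=[O:7].C[Si](C)(C)O[CH:1]=[CH2:2]>>C[Si](C)(C)O[C@@H:1]1[O:7][N:3]=[N:5][CH2:2]1`

`[N-:5]=[N+:3]=[O:7].CC(C)C[CH:1]=[CH2:2]>>CC(C)C[C@H:1]1[O:7][N:3]=[N:5][CH2:2]1`

As drawn, from left to right, either reaction is a 1,3-dipolar cycloaddition of nitrous oxide to an alkene.

The single change between the two structures is the group on C1: trimethylsiloxy in the trimethylsiloxy member, isobutyl in the isobutyl member. Everything else in the drawings is shared. Nitrous oxide is a three-atom chain running N5, N3, O7, with the formal plus charge on N3 and the formal minus charge on N5. The alkene has its double bond between C1 and C2. C2 is a bare methylene end, and C1 carries one hydrogen and the group. In the trimethylsiloxy member the group reaches C1 through its oxygen, and that oxygen is bonded to a silicon with three methyls. In the isobutyl member it reaches C1 through a methylene carbon, which is bonded to a carbon with two methyls.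

Two bonds form, O7-C1 and N5-C2. No bond breaks as drawn. O7-N3 drops to a single bond, and C1-C2 drops to a single bond. So the changed group sits directly on C1, an atom that takes a new bond, and none of its own atoms is a reacting atom. Each product is a ring of five atoms, C1, O7, N3, N5, C2, with its double bond between N3 and N5 and no formal charges. The group stays on C1, now a ring carbon.

At 1.0 kcal/mol or less a gap counts as too close to call; both kinds of energy are computed on one set of geometries, optimised at B3LYP-D3(BJ)/def2-SVP, with the harmonic frequencies from there; every barrier below is computed at B3LYP-D3(BJ)/def2-SVP in the gas phase; for either member a barrier is the height above the separated molecules; 298.15 K and 1 atm, ideal gas, are the conditions of the free energies; the free energy, unlike the electronic energy, counts that two separate molecules give up free motion to reach one saddle point.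

The barriers in electronic energy are 20.0 kcal/mol for the trimethylsiloxy member and 22.4 kcal/mol for the isobutyl member; between the two lies a gap of 2.4 kcal/mol, the trimethylsiloxy member being the lower.

In free energy the calculation gives 32.4 kcal/mol for the trimethylsiloxy member and 34.4 kcal/mol for the isobutyl member: the trimethylsiloxy member has the lower barrier, by 2.0 kcal/mol.

With the change of the kind of energy the trimethylsiloxy member's barrier moves by +12.4 kcal/mol and the isobutyl member's by +12.0 kcal/mol; the gap between the two, counted as the isobutyl member's barrier less the trimethylsiloxy member's, changes from +2.4 kcal/mol to +2.0 kcal/mol, by 0.4 kcal/mol.

Taking the counted pairs of the class together, 107 pairs of 124 reactions, a single barrier moves by a median of 12.0 kcal/mol, the gap of a pair by a median of 0.3 kcal/mol, signs left aside; eight of ten gaps stay within 0.7 kcal/mol; 56 of the pairs have a gap that is called in electronic energy: in free energy the order is kept in 50 of these, turned round in none and too close to call in 6; this pair is one of those counted.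

As for a further pair of this class, the gap in electronic energy stands for the gap in free energy, give or take 0.7 kcal/mol in eight cases of ten; the barriers themselves move at least twice as far: 12.0 kcal/mol in the median against 0.3 kcal/mol; what is counted is what the change of the kind of energy does to a pair's gap, not the error of the harmonic treatment.

This pair's gap moves by 0.4 kcal/mol, within the allowance of 0.7 kcal/mol; the order of the two holds, with the trimethylsiloxy member the lower in electronic energy as in free energy.

How often such an estimate holds was counted on some computed cases of the class; for further cases it may hold less often.

Outside that comparison, on the same geometries, the more reliable ωB97M-V/def2-TZVP gives electronic barriers of 27.0 kcal/mol for the trimethylsiloxy member and 27.8 kcal/mol for the isobutyl member. By those values the two barriers are too close to rank. In free energy, by the same corrections as above, they become 39.4 kcal/mol for the trimethylsiloxy member and 39.8 kcal/mol for the isobutyl member, so there the two barriers are too close to rank.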